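`CC(C)(c1cccc(Cl)c1)[C:7]#[CH:3].C[S:9][OH:5]>>CC(C)(c1cccc(Cl)c1)/[CH:7]=[CH:3]/[S@:9](C)=[O:5]`

`CC(C)C(C)(C)[C:7]#[CH:3].C[S:9][OH:5]>>CC(C)C(C)(C)/[CH:7]=[CH:3]/[S@@:9](C)=[O:5]`

One class holds both reactions shown: taken from left to right as drawn, either one is a syn addition of a sulfenic acid to an alkyne over five centres, giving the vinyl sulfoxide.

Same in the 3-chlorophenyl member and the isopropyl member, drawn in that order: the left-hand side pairs a terminal alkyne with the sulfenic acid. In the alkyne, C7 is triple-bonded to C3, and C3 carries its own hydrogen. In the acid, S9 carries a methyl group and O5, and O5 carries H5. The right-hand side is one molecule, the vinyl sulfoxide. Two bonds are new there: C7-H5 and C3-S9. One is gone: O5-H5. C7-C3 is a triple bond on the left-hand side and a double bond on the right-hand side. O5 stays on S9, drawn as a double-bonded oxygen on the right-hand side. All of that goes for both members.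

Now the one change between them. C7 is bonded to a saturated carbon with two methyl groups on it, and the third substituent on that carbon is the varied group: a 3-chlorophenyl ring in the 3-chlorophenyl member, an isopropyl group in the isopropyl member. So the varied group sits on none of the atoms whose bonds change, but on a neighbour of C7: its attachment atom is two bonds from C7 and three from C3. It has that same place on the right-hand side, where C7 is an alkene carbon.

Which member has the lower, that is the more negative, reaction energy is said only for differences above 1.0 kcal/mol; in the solvent model no structure is relaxed again: reactants and products stand as optimised in the gas phase; neither the kind of energy nor the level changes: each number is an electronic reaction energy at B3LYP-D3(BJ)/def2-SVP; either member's reaction energy is a difference between the separate, relaxed molecules of the two sides: right-hand side less left-hand side. In the gas phase the 3-chlorophenyl member shows a reaction energy of -26.5 kcal/mol, the isopropyl member one of -25.3 kcal/mol: a difference of 1.2 kcal/mol, and the 3-chlorophenyl member lies lower. For the reaction energy in a conductor-like polarizable continuum model of acetonitrile the calculation returns -26.7 kcal/mol for the 3-chlorophenyl member and -25.2 kcal/mol for the isopropyl member; the 3-chlorophenyl member's reaction energy is the lower of the two, by 1.5 kcal/mol. The isopropyl member's reaction energy less the 3-chlorophenyl member's equals the energy of an exchange on paper, in which the isopropyl member's reaction runs forwards and the 3-chlorophenyl member's backwards. The 3-chlorophenyl member's reaction energy shifts by -0.2 kcal/mol between the gas phase and the conductor-like model of acetonitrile; the isopropyl member's shifts by +0.1 kcal/mol: the difference goes from +1.2 kcal/mol to +1.5 kcal/mol, a change of 0.3 kcal/mol. In this class, where 217 pairs of 172 reactions are counted, a pair's difference changes by a median of 0.5 kcal/mol, against 0.7 kcal/mol for a reaction energy alone, both as sizes; in eight pairs out of ten the change is 0.9 kcal/mol or less; ranking is possible in the gas phase for 144 pairs: in the conductor-like model of acetonitrile the ranking comes out the same in 133, opposite in none, too close to call in 11; that count includes this pair. If a further pair from the class is to be judged, no correction is applied: the difference in the gas phase is taken over in the conductor-like model of acetonitrile, and eight times out of ten that misses by 0.9 kcal/mol or less; the ranking is kept in 133 of 144 ranked pairs; the 0.5 kcal/mol of a difference compares with 0.7 kcal/mol for a reaction energy on its own: larger, though not double; the 0.9 kcal/mol reflects how the differences scatter, not how accurate the continuum model is. The rule, applied to this pair, misses by 0.3 kcal/mol, within the 0.9 kcal/mol allowed; and the 3-chlorophenyl member keeps the lower reaction energy from the gas phase to the conductor-like model of acetonitrile.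

How often such an estimate holds was counted on some computed cases of the class; for further cases it may hold less often.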